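Which bonds have to be made and broken, between which named atoms, in the step `COC(OC)[C:7]1=[CH:5][CH2:10][CH:6]=[CH:11][CH2:3]1>>COC(OC)[c:7]1[cH:5][cH:10][cH:6][cH:11][cH:3]1.[H][H]`, and what barrier does the calculation give for it?

As drawn, from left to right, this step is a loss of dihydrogen from a cyclohexa-1,4-diene to an arene.

The bond H10-H3 forms, the bond H10-C10 breaks and the bond C3-H3 breaks: one bond is made between two hydrogens, and two carbon-hydrogen bonds are lost. The reactant `COC(OC)[C:7]1=[CH:5][CH2:10][CH:6]=[CH:11][CH2:3]1` is a six-membered carbon ring, and going round it from the substituted atom the ring atoms run C7, C5, C10, C6, C11, C3 and back to C7. As drawn, C5-C7 and C11-C6 are the two double bonds of the ring, and C10 and C3 are its two saturated carbons. Each of these two carbons bears two hydrogens: H10 is one of the pair on C10, and H3 is one of the pair on C3. C10 and C3 stand opposite one another in the ring, with C5 and C7 on one side and C6 and C11 on the other. C5, C6 and C11 bear one hydrogen each. C7 bears a dimethoxymethyl group, a carbon with two methoxy groups and one hydrogen, and none of the bonds of that group changes in this step. Within the ring, C10-C5, C10-C6, C7-C3 and C3-C11 gain double-bond character, while C5-C7 and C11-C6 lose double-bond character. The products are dihydrogen, made of H10 and H3, and `COC(OC)[c:7]1[cH:5][cH:10][cH:6][cH:11][cH:3]1`, a benzene ring that carries the dimethoxymethyl group on C7, with C10 and C3 now bearing one hydrogen each.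

Barriers from the reactant at its lowest located minimum, in electronic energy, in the gas phase, on geometries optimised at B3LYP-D3(BJ)/def2-SVP.

This step's barrier is 46.5 kcal/mol at B3LYP-D3(BJ)/def2-SVP and 49.9 kcal/mol at ωB97M-V/def2-TZVP: it moves by +3.4 kcal/mol.

Among the 73 steps of its class computed alike the median move is +3.6 kcal/mol; between +3.2 kcal/mol and +4.0 kcal/mol lie eight of ten: this step lies inside that span.

A next step of this class computed alike: its barrier at B3LYP-D3(BJ)/def2-SVP plus the class's median, give or take 0.4 kcal/mol, is what to expect at ωB97M-V/def2-TZVP: it held in eight of ten or more of these steps.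

This step's own sum, 50.1 kcal/mol, misses its barrier at ωB97M-V/def2-TZVP by 0.2 kcal/mol: within the allowance.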